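Two bonds have to form and one has to break: in `O=[N+]([O-])c1ccc([C:7]#[CH:2])cc1.C[B:6](C)[Cl:4]>>C[B:6](C)/[C:7](c1ccc([N+](=O)[O-])cc1)=[CH:2]\[Cl:4]`, C7-B6 forms, C2-Cl4 forms and B6-Cl4 breaks. I read the atoms off the drawing. C7 carries the ring with its nitro group. C2 carries the terminal hydrogen. B6 carries two methyl groups and, on the left, the chlorine. C7-C2 is drawn triple on the left and double on the right. On the right, boron sits on C7 and chlorine sits on C2. So B6, Cl4, C7 and C2 are the four atoms I keep my eye on.

The step drawn here, read from left to right, is a haloboration of an alkyne, boron and the halogen adding to one side over four centres.

I have one set of structures to work with. The saddle point and the minima on both sides were optimised at B3LYP-D3(BJ)/def2-SVP, and every other level is a single point on those geometries. My questions are plain. How high is this saddle point at the geometry's own level? What do the two other levels give on the same structures? What reaction energy goes with each level? How far does each single-point barrier stand from the geometry's own?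

The setting, unless another is named: electronic energy, B3LYP-D3(BJ)/def2-SVP, the gas phase, with a barrier measured from the separated molecules.

I start at home, where the step has a barrier that comes to 19.5 kcal/mol in electronic energy above the separated molecules at B3LYP-D3(BJ)/def2-SVP in the gas phase. I keep the structures and take the next level, which gives a barrier that comes to 27.6 kcal/mol in electronic energy above the separated molecules at B3LYP/6-31G(d)//B3LYP-D3(BJ)/def2-SVP in the gas phase. The third level, on the same basis set, gives a barrier that comes to 21.2 kcal/mol in electronic energy above the separated molecules at M06-2X/6-31G(d)//B3LYP-D3(BJ)/def2-SVP in the gas phase.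

Now the two ends of the path. I write down a -12.8 kcal/mol reaction energy in electronic energy between the separate, relaxed molecules of the two sides at B3LYP-D3(BJ)/def2-SVP in the gas phase. Beside it goes a -6.2 kcal/mol reaction energy in electronic energy between the separate, relaxed molecules of the two sides at B3LYP/6-31G(d)//B3LYP-D3(BJ)/def2-SVP in the gas phase. The third entry is a -11.5 kcal/mol reaction energy in electronic energy between the separate, relaxed molecules of the two sides at M06-2X/6-31G(d)//B3LYP-D3(BJ)/def2-SVP in the gas phase.

Back to the saddle point, with each single point set against home, in the same order. From B3LYP-D3(BJ)/def2-SVP to B3LYP/6-31G(d)//B3LYP-D3(BJ)/def2-SVP the barrier, counted from the separated molecules, rises by 8.1 kcal/mol; both barriers are in electronic energy in the gas phase. I commit that to memory and take the remaining level. From B3LYP-D3(BJ)/def2-SVP to M06-2X/6-31G(d)//B3LYP-D3(BJ)/def2-SVP the barrier, counted from the separated molecules, rises by 1.7 kcal/mol; both barriers are in electronic energy in the gas phase.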